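On the board we have two molecules, an imine of acetaldehyde and a carbodiimide whose one nitrogen carries a carbon with a hydroxyl group and an imino group: `[H]/N=[CH:10]/C.[H]/[N:7]=[C:5](\O)[N:9]=[C:4]=[NH:2]>>[H]/[N:2]=[C:4](/[N:9]=[C:5](/O)[NH2:7])[C:10](C)=N`. Across the arrow the bonds C4-C10 and N7-H10 form and the bond C10-H10 breaks, giving one open chain. Where the path begins, the two partners lie side by side in one complex.

Bond by bond, the Wiberg order (IAO basis, at B3LYP-D3(BJ)/def2-SVP) at the reactant end of the path, then at the transition state, then at the product end: C4-C10 0.00, 0.29, 0.95; N7-H10 0.00, 0.42, 0.89; C10-H10 0.93, 0.45, 0.01; C5-N7 1.75, 1.48, 1.20; C5-N9 1.07, 1.27, 1.60; C4-N9 1.69, 1.48, 1.10; C4-N2 2.18, 2.00, 1.83.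

C10-H10 is the bond from the imine carbon of the small partner to its hydrogen, and C4-C10 joins that same carbon to the central carbon of the carbodiimide; we read that of the bonds that form or break, C10-H10, which breaks, has come furthest at the transition state, 52% of its change in bond order, and C4-C10, which forms, least, 31%. A synchronicity of 1 would mean that the bonds that form or break (C4-C10, N7-H10 and C10-H10) have all gone through the same share of their change in bond order at the transition state; it is 0.85, and the bonds that only change their order are not counted in it.

The IAO charges on the named atoms, at B3LYP-D3(BJ)/def2-SVP, in e, again at the reactant end of the path, the transition state and the product end: C10 0.10, -0.01, 0.14; H10 0.11, 0.20, 0.28; N7 -0.55, -0.48, -0.49; C5 0.45, 0.47, 0.46; N9 -0.39, -0.37, -0.41; C4 0.38, 0.31, 0.21; N2 -0.40, -0.40, -0.44.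

C10 is the imine carbon that carries the methyl group, with its own imine nitrogen as the other neighbour, and of the three places it is at the transition state that C10 is most negative: by 0.11 e against the reactant end of the path, by 0.15 e against the product end. Signs left aside, there is less charge on the named atoms at the transition state than at the reactant end of the path or at the product end. Reactant end of the path, transition state, product end: in that order, the sum of the Wiberg orders of the changing bonds that end at one atom: C10 (C4-C10 and C10-H10): 0.93, 0.74, 0.96, the transition state's the lowest of the three. Of every 100 named atoms, in the steps computed for this set as this one was, that have two or more changing bonds and are more negative at the transition state than at either end of the path, the sum of these bonds' orders is lowest at the transition state, by 0.10 or more against both ends, in 95, neither lowest nor highest by that much in 5, and highest in 0; C10 is one of the 95 with the lowest sum at the transition state.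

For the hydrogen H10 passing from carbon to the imino nitrogen N7 while the carbon chain is joined, the calculation gives a barrier of 35.5 kcal/mol in electronic energy above the separated molecules at ωB97M-V/def2-TZVP//B3LYP-D3(BJ)/def2-SVP in the gas phase.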